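What can we say about the barrier of this step when two kinds of calculation give it, and what do I allow for on a next step like it?

Look at the reaction as drawn and at the groups on its reacting atoms: `[H]/N=[C:2](\C)[CH2:9]/[N:8]=[CH:3]\C>>[H]/N=[C:2](C)/[N+:8](=[CH:3]/C)[CH2-:9]`. In this step a carbon-nitrogen bond forms and a carbon-carbon bond breaks; the steps of its class, steps that start from one molecule, taken from two public data sets and computed anew, all share this pattern of bonds between the same elements. The class takes in which changing bonds share an atom and leaves out all else in a structure; in size the members go up to 10 non-hydrogen atoms.

The reactant is one open chain with two carbon-nitrogen double bonds. C2 is an imine carbon: it carries a methyl group, a nitrogen with one hydrogen on it, and the methylene carbon C9. C9 links C2 to N8. N8 is the nitrogen of the other double bond and bears no hydrogen. Its double-bond partner C3 carries one hydrogen and a methyl group. Between C2 and N8 stands only C9, and the two atoms share no bond yet. The C2-N8 bond forms and the C9-C2 bond breaks, in the same step. At the saddle point C2, C9 and N8 form a three-membered ring, and C3 lies outside it. In the product C2 bears N8 in place of C9. N8 now carries three carbons and a formal positive charge, and C9 is a methylene end with a formal negative charge.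

Both barriers are electronic energies in the gas phase, counted from the minimum at the reactant end of the path, on geometries from B3LYP-D3(BJ)/def2-SVP. This step's barrier reads 64.0 kcal/mol at M06-2X/def2-TZVP and 66.9 kcal/mol at ωB97M-V/def2-TZVP, a move by +2.9 kcal/mol. Its class, 297 steps computed alike, has a median of -0.6 kcal/mol for that change, with eight of ten from -1.4 kcal/mol to +2.3 kcal/mol: this step lies over the upper end of that span. The class moves by -0.6 kcal/mol in the median, by less than its allowance; on a single step the median may help or not; for a next step computed alike expect the barrier at ωB97M-V/def2-TZVP within 2.9 kcal/mol of its barrier at M06-2X/def2-TZVP plus the class's median: in the class itself that held for eight of ten or more of the steps. This step's own barriers, 64.0 kcal/mol at M06-2X/def2-TZVP and 66.9 kcal/mol at ωB97M-V/def2-TZVP, differ by 2.9 kcal/mol; with the median added the sum reads 63.4 kcal/mol and misses by 3.5 kcal/mol: outside the allowance; on this step the median added makes the miss larger, not smaller. This step is itself among the 297 steps counted.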